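At the reactant end of the path stand the two partners, `C[N-:5][N+:4]#[C:1]C(C)=O` and `[CH:6]#[C:8]COC(F)(F)F`. C1 and C6 are still unbonded, and so are N5 and C8. The step as drawn is `CC(=O)[C:1]#[N+:4][N-:5]C.FC(F)(F)OC[C:8]#[CH:6]>>CC(=O)[c:1]1[n:4][n:5](C)[c:8](COC(F)(F)F)[cH:6]1`. As drawn, from left to right, this step is a 1,3-dipolar cycloaddition of a nitrile imine to an alkyne.

In the nitrile imine, C1 carries the acetyl group and is joined by a triple bond to N4, which bears a formal positive charge; N4 is bonded to N5, which bears a formal negative charge and a methyl group. In the alkyne, C6 is the terminal carbon with its hydrogen, and C8, joined to C6 by a triple bond, carries a methylene group bonded to the oxygen of the trifluoromethoxy group. Two bonds form, C1-C6 and N5-C8. The product ring has five members, C1, N4, N5, C8 and C6, with the acetyl group on C1, the methyl group on N5 and the trifluoromethoxymethyl side chain on C8, while C6 keeps its hydrogen. C1-N4 and C6-C8, each drawn triple in the reactants, stand in that ring as ring bonds. The formal charges on N4 and N5 are gone in the drawn product.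

The level is B3LYP-D3(BJ)/def2-SVP in the gas phase, the energies are given in electronic energy and a barrier is counted from the complex of the two partners, unless something else is named. By bond order is meant the Wiberg bond order in the IAO basis. Where along the path does the transition state lie? The transition state comes at 15% of the stretch of the path in which the bonds change. How far have the two new bonds come at that transition state? Early or late is judged here by the bond orders: on average the two forming bonds have come 13% of their way at the transition state (early under 40%, late over 60%), which makes it early; the place on the way, in per cent of the stretch, is a second measure. How high is that saddle point? The calculation gives an 8.8 kcal/mol barrier at B3LYP-D3(BJ)/def2-SVP in the gas phase, in electronic energy, above the complex of the two partners. Beside it stands a 10.3 kcal/mol barrier at ωB97M-V/def2-TZVP//B3LYP-D3(BJ)/def2-SVP in the gas phase, in electronic energy, above the complex of the two partners.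

Attention goes to C1-C6 and N5-C8 next: the point at 25% of the stretch of the path in which the bonds change has an electronic energy at B3LYP-D3(BJ)/def2-SVP in the gas phase of 7.2 kcal/mol above the complex of the two partners, with 2.08 Å for C1-C6 (bond order 0.37), 2.55 Å for N5-C8 (0.19). Do the two new bonds change together or one after the other? Along the path C1-C6 changes before N5-C8. C1-C6 has made half of its change by 37% of the stretch of the path in which the bonds change, and N5-C8 has made half of its change by 61% of that stretch. Along the path the bonds change in one stage.

Look again at C1-C6 and N5-C8: the point at 99% of the stretch of the path in which the bonds change has an electronic energy at B3LYP-D3(BJ)/def2-SVP in the gas phase of 90.1 kcal/mol below the complex of the two partners, with 1.43 Å for C1-C6 (bond order 1.25), 1.49 Å for N5-C8 (1.14). The path goes on beyond the point at 99% of that stretch: the energy there is still 16.5 kcal/mol above the minimum at the product end of the path. The step comes out with a reaction energy of -106.6 kcal/mol at B3LYP-D3(BJ)/def2-SVP in the gas phase, in electronic energy, between the minima at the two ends of the path.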